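On the board we have the reactant side: a central carbon that carries an amino group, a cyano group and a primary amide group.

`N[C:6](=O)[CH:3](N)[C:8]#[N:4]>>N[C:6](=O)[N:4]=[C:8]=[CH:3]N`

On the product side the amide carbon sits on the former cyano nitrogen, within a cumulated chain that ends in the carbon with the amino group. As drawn, C6-N4 forms and C3-C6 breaks, and the reacting atoms make a ring of four at the transition state.

Reactant end of the path, transition state, product end: in that order, the labelled atoms' IAO charges, at B3LYP-D3(BJ)/def2-SVP, in e: C6 0.42, 0.50, 0.51; C3 -0.07, -0.12, -0.14; C8 0.12, 0.09, 0.17; N4 -0.23, -0.33, -0.31.

N4 is the terminal nitrogen of the cyano group, bonded on the reactant side to C8 alone, and the largest shift toward negative charge among the labelled atoms on the way to the transition state is N4's: 0.10 e. By the transition state the larger part of the shift in charge on the labelled atoms has taken place.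

The Wiberg bond orders (IAO basis, at B3LYP-D3(BJ)/def2-SVP) of the bonds that change, again at the reactant end of the path, the transition state and the product end: C6-N4 0.02, 0.33, 0.94; C3-C6 0.88, 0.11, 0.03; C3-C8 1.03, 1.24, 1.77; C8-N4 2.88, 2.04, 1.95.

C3-C6 is the bond that ties the amide carbonyl carbon to the central carbon, C6-N4 is the link from that same carbonyl carbon to the cyano nitrogen, and of the bonds that form or break, C3-C6, which breaks, has come furthest at the transition state, 91% of its change in bond order, and C6-N4, which forms, least, 33%. A synchronicity of 1 would mean that the bonds that form or break (C6-N4 and C3-C6) have all gone through the same share of their change in bond order at the transition state; it is 0.54, and the bonds that only change their order are not counted in it.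

We stay with N4, the atom where the new amide link and the old cyano bond C8-N4 meet. Reactant end of the path, transition state, product end: in that order, the sum of the Wiberg orders of the changing bonds that end at one atom: N4 (C6-N4 and C8-N4): 2.90, 2.37, 2.89, the transition state's the lowest of the three.

For the migration of the amide group from carbon to nitrogen through this ring of four, the calculation gives an 84.8 kcal/mol barrier in electronic energy above the minimum at the reactant end of the path at ωB97M-V/def2-TZVP//B3LYP-D3(BJ)/def2-SVP in the gas phase.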